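Which bonds have to be made and broken to carry the adduct through `C[BH-:4](C)[N+:8](c1ccc(Cl)cc1)=[CH2:2]>>C[B:4](C)[N:8](c1ccc(Cl)cc1)[CH3:2]`, and what stands on each side of the step? H4-C2 has to be made and B4-H4 has to be broken. The step drawn here, read from left to right, is a hydride shift from boron to carbon in the Lewis adduct of a borane and an imine. The step starts from the Lewis adduct of the borane and the imine, and the B-N bond stays; the saddle point and the path are computed here for that adduct alone, in the gas phase.

The left side is `[CH2:2]=[N+:8]([BH-:4](C)C)c1ccc(Cl)cc1`, one molecule with a formal negative charge on B4 and a formal positive charge on N8, and with no net charge. H4 is the one hydrogen on B4, which holds four bonds here and also carries two methyl groups. C2 is a methylene end, joined to N8 by a double bond. N8 also carries an aryl ring with a chlorine para to it. On this side B4 and C2 lie one atom apart, with N8 between them, and they share no bond. The right side is `C[B:4](C)[N:8]([CH3:2])c1ccc(Cl)cc1`, again one molecule, and no atom in it bears a formal charge. C2 is now a methyl group, with the former H4 as its third hydrogen. C2-N8 drops to a single bond. B4 holds three bonds on this side, and its formal negative charge is gone, as is the formal positive charge on N8.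

The class is one in which one molecule becomes another; both reaction energies are taken between the reactant and the product, each at its lowest located minimum, the reactant side's energy being taken off the product side's; energies, geometries and harmonic frequencies alike come from B3LYP-D3(BJ)/def2-SVP, gas phase. The correction of this step is +1.1 kcal/mol: its reaction energy is -37.6 kcal/mol in electronic energy and -36.5 kcal/mol with zero-point energy. The correction is a change in zero-point energy, the energy that every vibration keeps even at absolute zero: as many molecules leave as entered, and what changes is how stiff the vibrations are. For the 14,077 computed steps of whatever class in which one molecule becomes another, the largest with 26 non-hydrogen atoms, 0.0 kcal/mol is the median correction, and from -0.9 kcal/mol to +1.8 kcal/mol lie four in five; a step of an unknown class can go by its electronic reaction energy alone, give or take 1.8 kcal/mol. Narrowed to this class (90 counted steps) the median correction is +1.8 kcal/mol and four in five fall between +1.1 kcal/mol and +2.8 kcal/mol; this step's own correction lies at the lower end of that range. For a further step of the class: add 1.8 kcal/mol to its electronic reaction energy to obtain the one with zero-point energy; margin 1.0 kcal/mol (how far that range reaches from its median); neither margin says how accurate a reaction energy is at this level: each measures the spread of the correction. Here the rule by the count of molecules leaves -37.6 kcal/mol as it stands, and the calculation gives -36.5 kcal/mol: a gap of 1.1 kcal/mol, inside that rule's margin of 1.8 kcal/mol. By the class's median, -37.6 kcal/mol plus 1.8 kcal/mol, the estimate for this step is -35.8 kcal/mol: a gap of 0.7 kcal/mol to the computed -36.5 kcal/mol, inside the class's margin of 1.0 kcal/mol; of the two the class's rule lands nearer.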